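In `[F:8][C:3][F:4].CC(C)(c1ccccc1F)[C:7]#[CH:5]>>CC(C)(c1ccccc1F)[C:7]1=[CH:5][C@@:3]1([F:8])[F:4]`, C3 bears two fluorine atoms, F8 and F4; C5 is the alkyne carbon that bears hydrogen, and C7 is the alkyne carbon that bears a carbon with two methyl groups and a benzene ring. As drawn, from left to right, this step is an addition of a singlet carbene to an alkyne (a cyclopropene forms). The carbene carbon C3 is drawn with two bonds and with no formal charge. The alkyne is a terminal one: C5 stands at its open end, and C7 stands next to a carbon with four carbon neighbours, namely C7, the two methyl carbons and one ring carbon. The benzene ring holds one further fluorine atom, on the ring carbon adjacent to that point of attachment. Two bonds form, C3-C5 and C3-C7, and both end on the carbene carbon. One of them joins C3 to the carbon bearing hydrogen, the other joins it to the carbon bearing the side chain, and C3 then has four bonds. C5-C7, drawn as a triple bond in the alkyne, is drawn as a double bond in the product. In the product, C3, C5 and C7 make up a three-membered ring; C5-C7 is the double bond of that ring, and C3 is its one saturated carbon. Each barrier stands above the separated molecules; the barriers told here are electronic energies, all at B3LYP-D3(BJ)/def2-SVP; nothing was optimised in a solvent model: the gas-phase geometries are kept, and the energy in such a model is computed on them as they are. For this step a barrier of 5.4 kcal/mol in a conductor-like polarizable continuum model of acetonitrile stands beside one of 3.2 kcal/mol in the SMD (solvation model based on density) continuum model of acetonitrile: the change of model shifts the barrier by -2.2 kcal/mol. Taking the 95 counted steps of the class together, the barrier shifts by a median of -1.9 kcal/mol, in eight of ten steps by -2.2 kcal/mol to -1.3 kcal/mol; this step, itself counted, lies at the lower edge of that span. With a further step of the class in view, the estimate of the barrier in the SMD model of acetonitrile is the value in the conductor-like model of acetonitrile less 1.9 kcal/mol; the margin on that is 0.6 kcal/mol (so far does the span reach from its median); the margin tells how well the one model's barrier can stand in for the other's, nothing on either model's accuracy. Carried out on this step, the rule gives 5.4 kcal/mol less 1.9 kcal/mol, that is 3.5 kcal/mol; the barrier computed in the SMD model of acetonitrile is 3.2 kcal/mol, a distance of 0.3 kcal/mol, inside the margin; had nothing been taken off, 2.2 kcal/mol would lie between the two.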